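Notes to self, on one pair of reactions, drawn out:

`C[Se@@:6](=[O:8])[CH2:4][CH2:3]c1ccoc1>>C[Se:6][OH:8].c1cc([CH:3]=[CH2:4])co1`

`COC(=O)c1ccc([CH2:3][CH2:4][Se@:6](C)=[O:8])cc1>>COC(=O)c1ccc([CH:3]=[CH2:4])cc1.C[Se:6][OH:8]`

Taken from left to right as drawn, each of the two reactions is a selenoxide syn elimination.

The single change is the group on C3: the 3-furyl member has a 3-furyl group there, the 4-(methoxycarbonyl)phenyl member a 4-(methoxycarbonyl)phenyl group. Left-hand side, in each member: one molecule, a selenoxide. Se6 carries a methyl group and O8 and is bonded to C4, a methylene joined to C3, and C3 carries H3 and the varied group. Right-hand side, in each member: two molecules. One holds Se6, O8, H3 and the methyl group. The other is an alkene holding C3 and C4, with C4 as its methylene end.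

The bond changes are the same in both members. New on the right: H3-O8 forms, and C3-C4 rises to a double bond. Gone from the left: H3-C3 breaks, and C4-Se6 breaks. The selenium-oxygen bond is drawn double on the left and single on the right.

On both sides the varied group is bonded directly to C3, an atom whose bonds change. The 3-furyl ring has five atoms, one of them oxygen. The 4-(methoxycarbonyl)phenyl ring has six carbons, and its ester group stands on the ring carbon opposite the point of attachment, further off from the atoms whose bonds change.

A difference of 1.0 kcal/mol or less is too close to call; above that, the lower reaction energy is the more negative or less positive one; either member's reaction energy is a difference between the separate, relaxed molecules of the two sides: right-hand side less left-hand side; the four numbers rest on the structures optimised in the gas phase; what is compared throughout is the electronic reaction energy at B3LYP-D3(BJ)/def2-SVP.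

The 3-furyl member's reaction energy in the gas phase amounts to 0.8 kcal/mol, the 4-(methoxycarbonyl)phenyl member's to 1.5 kcal/mol: too close to call, the difference being 0.7 kcal/mol.

The 3-furyl member has a reaction energy of 1.9 kcal/mol in a conductor-like polarizable continuum model of acetonitrile, the 4-(methoxycarbonyl)phenyl member one of 3.0 kcal/mol: the 3-furyl member is lower in reaction energy by 1.1 kcal/mol.

The difference, the 4-(methoxycarbonyl)phenyl member's reaction energy less the 3-furyl member's, is what a formal exchange would cost or give: the 4-(methoxycarbonyl)phenyl member's reaction forwards together with the 3-furyl member's backwards.

As the medium changes, the 3-furyl member's reaction energy shifts by +1.1 kcal/mol, the 4-(methoxycarbonyl)phenyl member's by +1.5 kcal/mol; with its sign, the difference is +0.7 kcal/mol before and +1.1 kcal/mol after the change, 0.4 kcal/mol apart.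

The count for this class covers 67 pairs built from 71 reactions: the median shift of a reaction energy is 1.1 kcal/mol in size, the median change of a difference 1.1 kcal/mol; eight in ten differences change by 1.7 kcal/mol or less; of 49 pairs with a lower member in the gas phase, that member is still the lower in the conductor-like model of acetonitrile in 40, the other one in none, and the call is too close in 9; the pairs counted for the class include this pair.

Looking ahead to the next pair of this class, take the difference as it stands in the gas phase and use that value in the conductor-like model of acetonitrile: eight pairs out of ten stay within 1.7 kcal/mol; the ranking is kept in 40 of 49 ranked pairs; single reaction energies are shifted no more than differences in this class: 1.1 kcal/mol against 1.1 kcal/mol in the median; what is measured is the change of medium, not the error of the continuum model.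

Carried over unchanged, this pair's difference would be off by 0.4 kcal/mol, within the 1.7 kcal/mol allowed; no ranking can be given in the gas phase; in the conductor-like model of acetonitrile the 3-furyl member is the lower.

How often such an estimate holds was counted on some computed cases of the class; for further cases it may hold less often.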